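`C[N:5]1[C:7](=O)[CH2:3][C@H:6]1c1cccc(F)c1`

The bonds that have to break are C3-C7 and C6-N5 in `C[N:5]1[C:7](=O)[CH2:3][C@H:6]1c1cccc(F)c1>>C[N:5]=[C:7]=O.Fc1cccc([CH:6]=[CH2:3])c1`. As drawn, from left to right, this step is a [2+2] cycloreversion of a beta-lactam to an alkene and an isocyanate. The reactant is a four-membered ring of N5, C7, C3 and C6. N5 carries a methyl group, and C7 is the carbonyl carbon of the amide, with its oxygen outside the ring. C3 is a methylene carbon between C7 and C6. C6 is the stereocentre of the ring: it bears one hydrogen and a phenyl ring with fluorine in the meta position. The two breaking bonds lie opposite each other in the ring, and each joins one atom of the alkene to one atom of the isocyanate. The products are the open molecules `C[N:5]=[C:7]=O` and `[CH2:3]=[CH:6]c1cccc(F)c1`. N5-C7 rises to a double bond, and C7 now bears double bonds to both N5 and oxygen. C3-C6 rises to a double bond; C3 is now a terminal methylene end, and C6 bears one hydrogen and the aryl ring. Counted from the reactant at its lowest located minimum: electronic energies, gas phase, geometries from B3LYP-D3(BJ)/def2-SVP throughout. At B3LYP-D3(BJ)/def2-SVP this step's barrier is 49.3 kcal/mol, at B3LYP-D3(BJ)/def2-TZVP 44.5 kcal/mol: a move by -4.8 kcal/mol. For that change the class's median is -4.8 kcal/mol over 43 steps computed alike; eight of ten lie between -5.3 kcal/mol and -4.2 kcal/mol; this step lies inside that span. The barrier at B3LYP-D3(BJ)/def2-TZVP of a next step computed alike is estimated by its barrier at B3LYP-D3(BJ)/def2-SVP with the class's median added, give or take 0.6 kcal/mol: in the class itself that held for eight of ten or more of the steps. If nothing is added, this step's barrier at B3LYP-D3(BJ)/def2-SVP is 4.8 kcal/mol off the one at B3LYP-D3(BJ)/def2-TZVP; once the median is added the distance is 0.0 kcal/mol (the sum: 44.5 kcal/mol): within the allowance. This step is itself among the 43 steps counted. This step's barrier is better taken from ωB97M-V/def2-TZVP, which on the same geometries gives 54.0 kcal/mol.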